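Two groups flank the reacting atoms in `COC[CH2:5][OH:6].N#CC[N:1]=[CH2:8]>>COC[CH:5]=[O:6].N#CC[NH:1][CH3:8]`: a methoxymethyl group on C5, which also bears H5 and the hydroxyl oxygen O6, and a cyanomethyl group on N1, which is double-bonded to the methylene end C8. O6 carries H6.

The step drawn here, read from left to right, is an uncatalysed transfer of two hydrogens from an alcohol to an imine.

As drawn, H5-C5 and O6-H6 break, while H5-C8 and H6-N1 form. C5-O6 rises to a double bond and C8-N1 drops to a single bond.

The forecaster pictured a cyclic arrangement of the reacting atoms with two hydrogens in flight. The forecaster judged C5 to be only a moderate source of H5. The forecaster thought that the cyanomethyl group would make C8 a readier acceptor of H5 and N1 a poorer acceptor of H6, and that these effects would partly cancel. The forecaster reasoned that the arrangement would carry a cost in energy with no metal or acid to assist. The forecaster expected H6 to move first, since it thought H6 already close to N1 in the complex. It reasoned that the shift of H6 would push the release of H5 from C5, so that O6-H6 would break ahead of the formation of H5-C8. The forecaster expected a central transition state, and it expected a path in two stages.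

What follows is electronic energy at B3LYP-D3(BJ)/def2-SVP in the gas phase, with each barrier counted from the complex of the two partners, wherever nothing else is named. The charges are IAO charges and the bond orders are of Wiberg's kind, in the IAO basis.

Along the path the atoms to watch are H5 and H6, with the four bonds that tie them to C5, C8, O6 and N1. Once 4% of the stretch of the path in which the bonds change lies behind, the electronic energy at B3LYP-D3(BJ)/def2-SVP in the gas phase has come to 11.9 kcal/mol above the complex of the two partners; H5-C8 measures 1.88 Å (bond order 0.06), H6-N1 measures 1.68 Å (0.13), H5-C5 measures 1.11 Å (0.87), O6-H6 measures 0.99 Å (0.75).

Where does the transition state lie? The transition state comes at 46% of the stretch of the path in which the bonds change. The blind forecast that the transition state would be central holds: the four forming and breaking bonds have made 47% of their change in bond order at the transition state, on average: by that measure (under 40% early, over 60% late) it is central; where it lies on the way, in per cent of the stretch, is another measure.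

How do the bonds to H5 and H6 stand at that point? Once 46% of the stretch of the path in which the bonds change lies behind, the electronic energy at B3LYP-D3(BJ)/def2-SVP in the gas phase has come to 27.4 kcal/mol above the complex of the two partners; H5-C8 measures 1.47 Å (bond order 0.37), H6-N1 measures 1.21 Å (0.52), H5-C5 measures 1.28 Å (0.56), O6-H6 measures 1.26 Å (0.38).

Do the bonds change together or one after the other? The blind forecast that O6-H6 would change before H5-C8 along the path has the numbers leaning in its favour: the bond orders put O6-H6 ahead at the transition state, though the lead is not wide enough on every measure for a firm call. Hydrogen by hydrogen, O6-H6 and H6-N1 are about equally far along at the transition state, and H5-C5 and H5-C8 are about equally far along at the transition state. On the shape of the path, the blind forecast that the path would run in two stages does not hold: the path has a single stage.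

How high is the climb? The calculation gives a barrier of 34.0 kcal/mol above the complex of the two partners, in electronic energy at ωB97M-V/def2-TZVP//B3LYP-D3(BJ)/def2-SVP in the gas phase. Beside it stands a barrier of 27.4 kcal/mol above the complex of the two partners, in electronic energy at B3LYP-D3(BJ)/def2-SVP in the gas phase. The blind forecast of 34.0 kcal/mol for the barrier in electronic energy above the complex of the two partners at B3LYP-D3(BJ)/def2-SVP in the gas phase came out 6.6 kcal/mol too high.

Past the transition state, H5 and H6 are again the atoms to look at, now with C8 and N1 as their neighbours. Once 98% of the stretch of the path in which the bonds change lies behind, the electronic energy at B3LYP-D3(BJ)/def2-SVP in the gas phase has come to 2.7 kcal/mol above the complex of the two partners; H5-C8 measures 1.11 Å (bond order 0.88), H6-N1 measures 1.02 Å (0.85), H5-C5 measures 1.90 Å (0.06), O6-H6 measures 1.77 Å (0.06).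

The path goes on beyond the point at 98% of that stretch: the energy there is still 10.2 kcal/mol above the minimum at the product end of the path. The step as a whole has a -7.5 kcal/mol reaction energy between the minima at the two ends of the path, in electronic energy at B3LYP-D3(BJ)/def2-SVP in the gas phase.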